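`C1CC1[N+:7](=[CH2:8])[O-:3].Clc1cccc([C:4]#[N:1])c1>>Clc1cccc([C:4]2=[N:1][CH2:8][N:7](C3CC3)[O:3]2)c1`

`CC[N+:7](=[CH2:8])[O-:3].Clc1cccc([C:4]#[N:1])c1>>CC[N:7]1[CH2:8][N:1]=[C:4](c2cccc(Cl)c2)[O:3]1`

The two reactions shown share their class: either one, taken from left to right as drawn, is a 1,3-dipolar cycloaddition of a nitrone to a cyano group.

Both the cyclopropyl member and the ethyl member have the same cyano compound on the left-hand side: a benzene ring that carries a cyano group, with C4 triple-bonded to N1, and a chlorine atom meta to it. The left-hand side of each member also holds a nitrone: a methylene carbon, C8, double-bonded to N7, which bears a formal positive charge and holds O3, with its formal negative charge. The right-hand side of each member is one molecule, whose five-membered ring runs from C4 to N1, C8, N7, O3 and back to C4, with the chlorophenyl ring on C4. Two bonds are new there: C8-N1 forms, and O3-C4 forms. C8-N7 drops to a single bond. N1-C4 is a double bond on the right-hand side, so one of its three bonds is gone. The formal charges on N7 and O3 have no counterpart in the product. The one group changed is the substituent on N7: in the cyclopropyl member a cyclopropyl group, joined through a carbon of its three-membered ring, and in the ethyl member an ethyl group, joined through its methylene carbon. On each side the group sits on N7, an atom whose bonds change, and N7 is next to C8 and O3, the two atoms of the nitrone that take new bonds.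

Reaction energies are ranked with their signs, the more negative being the lower, and not ranked at 1.0 kcal/mol or less apart; structures are not part of the comparison: reactants and products are those optimised at B3LYP-D3(BJ)/def2-SVP for both levels; the reaction energies compared are electronic ones, for the gas phase; both reaction energies are defined alike: the difference between the separate, relaxed molecules of the two sides, with the left-hand side subtracted.

The cyclopropyl member has a reaction energy of -29.3 kcal/mol at B3LYP-D3(BJ)/def2-SVP, the ethyl member one of -29.1 kcal/mol, 0.2 kcal/mol from each other: no lower member is named.

At ωB97M-V/def2-TZVP the cyclopropyl member shows a reaction energy of -30.8 kcal/mol, the ethyl member one of -29.6 kcal/mol; the difference comes to 1.2 kcal/mol, and the lower value belongs to the cyclopropyl member.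

The difference, the ethyl member's reaction energy less the cyclopropyl member's, is what a formal exchange would cost or give: the ethyl member's reaction forwards together with the cyclopropyl member's backwards.

The cyclopropyl member's reaction energy shifts by -1.5 kcal/mol between B3LYP-D3(BJ)/def2-SVP and ωB97M-V/def2-TZVP; the ethyl member's shifts by -0.5 kcal/mol; the difference reads +0.2 kcal/mol at B3LYP-D3(BJ)/def2-SVP and +1.2 kcal/mol at ωB97M-V/def2-TZVP and so changes by 1.0 kcal/mol.

For 48 counted pairs from 43 reactions of the class, the median shift of a reaction energy is 1.4 kcal/mol in size, the median change of a difference 1.0 kcal/mol; eight in ten differences change by 1.6 kcal/mol or less; ranking is possible at B3LYP-D3(BJ)/def2-SVP for 27 pairs: at ωB97M-V/def2-TZVP the ranking comes out the same in 25, opposite in none, too close to call in 2; this pair was itself counted for the class.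

In the case of one more pair from this class, carry the difference at B3LYP-D3(BJ)/def2-SVP over unchanged; eight times out of ten the difference at ωB97M-V/def2-TZVP lies within 1.6 kcal/mol of that; in 25 of the 27 ranked pairs the lower member stays the same; single reaction energies are shifted more, but less than twice as much: 1.4 kcal/mol against 1.0 kcal/mol in the median; agreement between the two settings is counted; the accuracy of either level is a separate matter.

This pair: a change of 1.0 kcal/mol in the difference, within the 1.6 kcal/mol that covers eight pairs in ten; no ranking can be given at B3LYP-D3(BJ)/def2-SVP; at ωB97M-V/def2-TZVP the cyclopropyl member is the lower.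

How often such an estimate holds was counted on some computed cases of the class; for further cases it may hold less often.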